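In the reactant `O[CH:7]1N2[CH:2]=[CH:6][CH:5]21` the carbon C7 carries a hydroxyl group and a hydrogen of its own, and it is joined to the ring nitrogen and to C5. C5 bears H5 and is bonded to the nitrogen, to C7 and to C6. C6 is doubly bonded to C2, which closes back onto the nitrogen. As drawn, a three-membered ring and a four-membered ring share the bond between the nitrogen and C5. In the product `O[CH2:7]N1[CH:2]2[CH:6]=[C:5]12` the hydroxyl-bearing carbon hangs on the nitrogen as a hydroxymethyl group, and the nitrogen, C2, C5 and C6 make up two fused three-membered rings. Four bonds are redrawn. C7-C5 breaks and C5-H5 breaks, while C7-H5 forms and C2-C5 forms. The double bond moves as well: C2-C6 drops to a single bond and C5-C6 rises to a double bond.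

From the structures alone, the forecaster reasoned that the opening of the small ring at C7-C5 would be the easiest motion. It reasoned that oxygen and nitrogen on C7 could support electron deficiency there once that bond loosened. H5 was then expected to move from C5 to C7, and the closure between C2 and C5 was expected to trail both. The forecaster pictured a single transition state with two recognisable stages, ring opening and then hydrogen shift with closure. The forecaster judged the product cage to be much the costlier structure, so the transition state should be late and product-like. The barrier should accordingly be very high, and the forecaster thought that the groups on C7 would relieve it only in part.

Two conventions are needed for following the path: the charges are IAO charges and the bond orders are of Wiberg's kind, in the IAO basis, and energies are given in electronic energy at B3LYP-D3(BJ)/def2-SVP in the gas phase, unless something else is named, and a barrier is counted from the minimum at the reactant end of the path.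

The place to look at is the triangle of C5, C7 and H5, where the hydrogen sits between its old and its new carbon, with the C2-C5 distance alongside. At the top of the profile, at 62% of the stretch of the path in which the bonds change the electronic energy at B3LYP-D3(BJ)/def2-SVP in the gas phase is 64.4 kcal/mol above the minimum at the reactant end of the path, with C7-H5 at 1.26 Å (bond order 0.58), C2-C5 at 2.01 Å (0.14), C5-H5 at 1.52 Å (0.32), C7-C5 at 2.06 Å (0.25). On the location of this point, the blind forecast that the transition state would be late does not hold: judged by how far the bond changes have come, the transition state is central.

The height of the profile comes out as a barrier of 64.4 kcal/mol in electronic energy above the minimum at the reactant end of the path at B3LYP-D3(BJ)/def2-SVP in the gas phase. A single-point evaluation on the same geometry yields a barrier of 64.8 kcal/mol in electronic energy above the minimum at the reactant end of the path at ωB97M-V/def2-TZVP//B3LYP-D3(BJ)/def2-SVP in the gas phase. The blind forecast of 58.0 kcal/mol for the barrier in electronic energy above the minimum at the reactant end of the path at B3LYP-D3(BJ)/def2-SVP in the gas phase lies 6.4 kcal/mol under the calculated value.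

Beyond the top, what remains to be examined is the contact between C2 and C5, set against the bonds around H5. Close to the end of the stretch, at 99% of the stretch of the path in which the bonds change the electronic energy at B3LYP-D3(BJ)/def2-SVP in the gas phase is 53.2 kcal/mol above the minimum at the reactant end of the path, with C7-H5 at 1.12 Å (bond order 0.91), C2-C5 at 1.85 Å (0.44), C5-H5 at 2.21 Å (0.02), C7-C5 at 2.35 Å (0.03).

Do the bonds change as a group or in sequence? For the ring bond and the closing bond the calculation is definite: along the path C7-C5 changes before C2-C5. The hydrogen's new bond gives the same kind of statement, as along the path C2-C5 lags behind C7-H5. With regard to the number of stages, the blind forecast that the path would run in two stages does not hold: along the path the bonds change in one stage. As to the ring opening and the hydrogen transfer, the forecast that C7-C5 would change before C7-H5 along the path has the numbers leaning in its favour: the bond orders at the top of the profile put C7-C5 ahead, though it does not lead by enough on every measure for a firm call.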